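The reaction as drawn is `C=C[O-:1].O=[C:7]1OCC[C:5]1=[CH2:9]>>C=C[O:1][CH2:9][C:5]1=[C:7]([O-])OCC1`. On the left, O1 carries the negative charge and sits on a vinyl group. The other molecule holds a five-membered lactone ring with one ring oxygen. Its C9 is a bare methylene end, double-bonded to the ring carbon C5. C5 sits next to C7, which carries the carbonyl oxygen and the ring oxygen.

The step drawn here, read from left to right, is a conjugate addition to an unsaturated carbonyl compound.

Reading across the arrow, O1-C9 forms. C9-C5 drops to a single bond and C5-C7 rises to a double bond, and the carbonyl oxygen on C7 ends up singly bonded, with the negative charge.

From these structures one would expect a small, strongly basic anion to reach the open methylene end easily. The forecaster reasoned that pushing a hard oxygen onto a soft alkene carbon was less natural than attack through carbon would be. It reasoned that charge would have to gather on the single oxygen on the way up, and it expected a real barrier from that. Two terms should oppose each other in the energy of the step. Trading a carbon-carbon pi bond for a carbon-oxygen sigma bond was expected to pay well. The forecaster thought that moving the charge from an aldehyde enolate to an ester enolate would cost energy, since the ring oxygen would already be donating into the carbonyl. The forecaster concluded that the step should run mildly downhill.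

Now to the calculation. What follows is electronic energy at ωB97M-V/def2-TZVP on geometries from B3LYP-D3(BJ)/ma-def2-SVP (with p functions on hydrogen) in a conductor-like polarizable continuum model of dimethyl sulfoxide, with each barrier counted from the separated molecules, wherever nothing else is named; the geometries were optimised in that medium too.

The saddle point stands at a barrier of 5.7 kcal/mol at ωB97M-V/def2-TZVP//B3LYP-D3(BJ)/ma-def2-SVP (with p functions on hydrogen) in a conductor-like polarizable continuum model of dimethyl sulfoxide, in electronic energy, above the separated molecules. For the height of the climb, the blind forecast of 12.0 kcal/mol for the barrier in electronic energy above the separated molecules at ωB97M-V/def2-TZVP//B3LYP-D3(BJ)/ma-def2-SVP (with p functions on hydrogen) in a conductor-like polarizable continuum model of dimethyl sulfoxide turned out 6.3 kcal/mol too high.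

That count is one of two on offer. The same saddle point also carries a barrier of 8.8 kcal/mol at ωB97M-V/def2-TZVP//B3LYP-D3(BJ)/ma-def2-SVP (with p functions on hydrogen) in a conductor-like polarizable continuum model of dimethyl sulfoxide, in electronic energy, above the complex of the two partners. Counted from the complex of the two partners the barrier in electronic energy at B3LYP-D3(BJ)/ma-def2-SVP (with p functions on hydrogen) in a conductor-like polarizable continuum model of dimethyl sulfoxide is 3.0 kcal/mol higher than counted from the separated molecules. One caution: in a basis of this size each partner borrows the other's basis functions once the two are close, which lowers the complex and the transition state by a few kcal/mol against the separated molecules (basis-set superposition).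

Next comes the choice of method. On the geometries optimised at B3LYP-D3(BJ)/ma-def2-SVP (with p functions on hydrogen), the saddle point's and those of the minima on both sides, the barrier in electronic energy above the separated molecules in a conductor-like polarizable continuum model of dimethyl sulfoxide comes to 5.3 kcal/mol at B3LYP-D3(BJ)/ma-def2-SVP (with p functions on hydrogen), 5.4 kcal/mol at M06-2X/def2-TZVP, 3.1 kcal/mol at PBE0-D3(BJ)/def2-TZVP, 6.9 kcal/mol at ωB97X-D/def2-TZVP and 5.7 kcal/mol at ωB97M-V/def2-TZVP.

The surrounding medium is the last thing to change in the count. Going from the gas phase to a conductor-like polarizable continuum model of dichloromethane at B3LYP-D3(BJ)/ma-def2-SVP (with p functions on hydrogen), both on the geometries optimised in a conductor-like polarizable continuum model of dimethyl sulfoxide, in electronic energy, raises the barrier, counted from the separated molecules, by 17.6 kcal/mol. Likewise, going from the gas phase to a conductor-like polarizable continuum model of dimethyl sulfoxide at B3LYP-D3(BJ)/ma-def2-SVP (with p functions on hydrogen), both on the geometries optimised in a conductor-like polarizable continuum model of dimethyl sulfoxide, in electronic energy, raises the barrier, counted from the separated molecules, by 19.5 kcal/mol. For the third medium, going from the gas phase to a conductor-like polarizable continuum model of water at B3LYP-D3(BJ)/ma-def2-SVP (with p functions on hydrogen), both on the geometries optimised in a conductor-like polarizable continuum model of dimethyl sulfoxide, in electronic energy, raises the barrier, counted from the separated molecules, by 19.7 kcal/mol.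

That leaves the question of where the step leads. The step comes out with a reaction energy of -0.1 kcal/mol at ωB97M-V/def2-TZVP//B3LYP-D3(BJ)/ma-def2-SVP (with p functions on hydrogen) in a conductor-like polarizable continuum model of dimethyl sulfoxide, in electronic energy, between the separate, relaxed molecules of the two sides. The blind forecast of -6.0 kcal/mol for the reaction energy in electronic energy between the separate, relaxed molecules of the two sides at ωB97M-V/def2-TZVP//B3LYP-D3(BJ)/ma-def2-SVP (with p functions on hydrogen) in a conductor-like polarizable continuum model of dimethyl sulfoxide turned out 5.9 kcal/mol too low. The path carries a reaction energy of 3.5 kcal/mol at ωB97M-V/def2-TZVP//B3LYP-D3(BJ)/ma-def2-SVP (with p functions on hydrogen) in a conductor-like polarizable continuum model of dimethyl sulfoxide, in electronic energy, between the minima at the two ends of the path. It also carries a reaction energy of 5.4 kcal/mol at B3LYP-D3(BJ)/ma-def2-SVP (with p functions on hydrogen) in a conductor-like polarizable continuum model of dimethyl sulfoxide, in electronic energy, between the minima at the two ends of the path.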